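`C[C:9]1=[C:4](c2ccccc2)[CH2:1]C[CH2:7]1`

You are looking at a five-membered ring with one double bond, C4-C9. C4 carries a phenyl group and C9 carries a methyl group. Beside them stand the two reacting methylene carbons, C1 on C4 and C7 on C9, and one further methylene links those two. H1 sits on C1 and H7 sits on C7. Here is the reaction as drawn: `C[C:9]1=[C:4](c2ccccc2)[CH2:1]C[CH2:7]1>>C[C:9]1=[CH:7]C[CH:1]=[C:4]1c1ccccc1.[H][H]`. The step drawn here, read from left to right, is a loss of dihydrogen from a five-membered ring (a 1,4-elimination across the ring).

What changes? The H1-C1 and C7-H7 bonds break and H1-H7 forms. C1-C4 and C9-C7 each rise to a double bond, and C4-C9 drops to a single bond.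

What would you expect from the structures alone? The forecaster reasoned that two strong carbon-hydrogen bonds would be largely broken while the new bonds would be only partly formed. It expected a tight transition state within the small ring. The forecaster judged that the phenyl and methyl groups would help only slightly. It reasoned that both groups were already conjugated to the starting double bond, a mistake for the methyl group, which is only hyperconjugated. The forecaster expected the overall change to cost energy, since two carbon-hydrogen bonds would be traded for one hydrogen-hydrogen bond and one carbon-carbon pi bond. It thought conjugation of the new diene with the phenyl group would recover only part of that cost.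

So how high is the climb? Start with the baseline: the setting, unless another is named: electronic energy, ωB97M-V/def2-TZVP//B3LYP-D3(BJ)/def2-SVP, the gas phase, with a barrier measured from the reactant at its lowest located minimum. The calculation arrives at a barrier that comes to 64.6 kcal/mol in electronic energy above the reactant at its lowest located minimum at ωB97M-V/def2-TZVP//B3LYP-D3(BJ)/def2-SVP in the gas phase. The blind forecast of 62.0 kcal/mol for the barrier in electronic energy above the reactant at its lowest located minimum at ωB97M-V/def2-TZVP//B3LYP-D3(BJ)/def2-SVP in the gas phase proved 2.6 kcal/mol too low.

Now walk through the kinds of energy. With zero-point energy you have a barrier that comes to 59.4 kcal/mol in electronic energy with zero-point energy above the reactant at its lowest located minimum at ωB97M-V/def2-TZVP//B3LYP-D3(BJ)/def2-SVP in the gas phase. Enthalpy brings a barrier that comes to 59.1 kcal/mol in enthalpy above the reactant at its lowest located minimum at ωB97M-V/def2-TZVP//B3LYP-D3(BJ)/def2-SVP in the gas phase. A standard state is the agreed concentration at which each dissolved species has its free energy quoted. Free energy on the molar footing comes as a barrier that comes to 59.8 kcal/mol in free energy (harmonic, 1 M) above the reactant at its lowest located minimum at ωB97M-V/def2-TZVP//B3LYP-D3(BJ)/def2-SVP in the gas phase.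

What about the method? Keep the geometries and you find that, level after level on the same structures (the saddle point and the minima on both sides, from B3LYP-D3(BJ)/def2-SVP), the barrier in electronic energy above the reactant at its lowest located minimum in the gas phase reads 60.9 kcal/mol at B3LYP-D3(BJ)/def2-SVP, 65.7 kcal/mol at M06-2X/def2-TZVP, 61.5 kcal/mol at PBE0-D3(BJ)/def2-SVP, 66.3 kcal/mol at ωB97X-D/def2-TZVP and 64.6 kcal/mol at ωB97M-V/def2-TZVP.

Finally, the continuum models. Going from the gas phase to the SMD (solvation model based on density) continuum model of acetonitrile at B3LYP-D3(BJ)/def2-SVP, in electronic energy, moves the barrier, counted from the reactant at its lowest located minimum, by 0.2 kcal/mol: the two values count as about the same, and going from the gas phase to the SMD (solvation model based on density) continuum model of toluene at B3LYP-D3(BJ)/def2-SVP, in electronic energy, moves the barrier, counted from the reactant at its lowest located minimum, by 0.2 kcal/mol: the two values count as about the same.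

Where does the step lead? The path ends on a reaction energy that comes to 31.8 kcal/mol in electronic energy between the minima at the two ends of the path at ωB97M-V/def2-TZVP//B3LYP-D3(BJ)/def2-SVP in the gas phase. The blind forecast of 29.0 kcal/mol for the reaction energy in electronic energy between the separate, relaxed molecules of the two sides at ωB97M-V/def2-TZVP//B3LYP-D3(BJ)/def2-SVP in the gas phase proved 4.2 kcal/mol too low.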